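The bonds to be made and broken are read from the labelled reaction `C[n:1]1[n:6][c:7](C2CC2)[o:5][c:9]1=O>>C[N-:1][N+:6]#[C:7]C1CC1.O=[C:9]=[O:5]`. The step drawn here, read from left to right, is a loss of carbon dioxide from a 1,3,4-oxadiazol-2(3H)-one to a nitrile imine. Two bonds must break, C7-O5 and N1-C9, and both belong to the ring of the reactant. Between atoms that are unbonded in the reactant, no bond forms; the other changes concern atoms that are already joined. The reactant `C[n:1]1[n:6][c:7](C2CC2)[o:5][c:9]1=O` is a five-membered ring. Going round it, N1 is joined to N6, N6 to C7, C7 to O5, O5 to C9, and C9 back to N1. In the drawn ring, N6 and C7 share a double bond. N1 bears a methyl group and C7 a cyclopropyl group, while C9 carries an exocyclic carbonyl oxygen. N6 and O5 bear no substituent, and the reactant has no formal charge. O5 is thus bonded to both ring carbons, and C9 is bonded to both O5 and N1. Cutting C7-O5 and N1-C9 opens the ring at two places, so two molecules leave the step. One holds N1, N6 and C7, and the other holds C9, O5 and the carbonyl oxygen. In `C[N-:1][N+:6]#[C:7]C1CC1`, C7-N6 is a new triple bond, with the cyclopropyl group still on C7. N6 now bears a formal positive charge, and N1 bears a formal negative charge beside its methyl group. In `O=[C:9]=[O:5]`, C9-O5 rises to a double bond, and C9 bears two doubly bonded oxygen atoms. N6-N1 is drawn as a single bond on both sides of the reaction. Barriers from the reactant at its lowest located minimum, in electronic energy, in the gas phase, on geometries optimised at B3LYP-D3(BJ)/def2-SVP. At B3LYP-D3(BJ)/def2-SVP this step's barrier is 52.3 kcal/mol, at B3LYP-D3(BJ)/def2-TZVP 49.1 kcal/mol: a move by -3.2 kcal/mol. For that change the class's median is -2.7 kcal/mol over 82 steps computed alike; eight of ten lie between -3.3 kcal/mol and -2.5 kcal/mol; this step lies inside that span. For a next step of this class computed alike: add the class's median to the barrier at B3LYP-D3(BJ)/def2-SVP and allow for 0.6 kcal/mol: in eight of ten or more of these steps the sum lay that near the barrier at B3LYP-D3(BJ)/def2-TZVP. For this step the sum is 49.6 kcal/mol and the barrier at B3LYP-D3(BJ)/def2-TZVP 49.1 kcal/mol: 0.5 kcal/mol apart, within the allowance; without the median added the miss is 3.2 kcal/mol; this step is itself among the 82 steps counted.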